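Look at the two molecules with me before any energy is mentioned. In `C[C:8]#[N+:5][O-:3]` a methyl group sits on C8, C8 is drawn with a triple bond to N5, and N5 carries a formal positive charge next to the negative oxygen O3. In `CC[C:4]#[C:6]C(=O)OC` the triple bond runs between C4 and C6; an ethyl group sits on C4 and a methyl ester group on C6. What has to happen? C8-C6 forms and O3-C4 forms, and the product `CC[c:4]1[o:3][n:5][c:8](C)[c:6]1C(=O)OC` is a ring of five atoms, with the methyl group and the ester group on neighbouring ring carbons. At the transition state the reacting atoms form a ring of five atoms.

How high is the saddle point, and what does that question even mean? You need a convention before you can say anything: energies are given in electronic energy at ωB97M-V/def2-TZVP//B3LYP-D3(BJ)/def2-SVP in the gas phase, unless something else is named, and a barrier is counted from the separated molecules. On that footing the calculation finds a barrier in electronic energy above the separated molecules at ωB97M-V/def2-TZVP//B3LYP-D3(BJ)/def2-SVP in the gas phase that comes to 11.1 kcal/mol.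

Now we go through the kinds of energy in turn. Zero-point energy is the vibrational energy that a molecule keeps even in its lowest vibrational state. With it included you get a barrier in electronic energy with zero-point energy above the separated molecules at ωB97M-V/def2-TZVP//B3LYP-D3(BJ)/def2-SVP in the gas phase that comes to 11.7 kcal/mol. What does the enthalpy do? Here the computed value is a barrier in enthalpy above the separated molecules at ωB97M-V/def2-TZVP//B3LYP-D3(BJ)/def2-SVP in the gas phase that comes to 11.3 kcal/mol. And the free energy? For that step, going from electronic energy to free energy (harmonic, 1 atm) at B3LYP-D3(BJ)/def2-SVP in the gas phase raises the barrier, counted from the separated molecules, by 12.6 kcal/mol. The same saddle point is then quoted with a barrier in free energy (harmonic, 1 atm) above the separated molecules at ωB97M-V/def2-TZVP//B3LYP-D3(BJ)/def2-SVP in the gas phase that comes to 23.7 kcal/mol. Treat the low modes differently and you have a barrier in free energy (low modes after Grimme, 1 atm) above the separated molecules at ωB97M-V/def2-TZVP//B3LYP-D3(BJ)/def2-SVP in the gas phase that comes to 24.1 kcal/mol.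

Next, keep the geometries and change the level. Set side by side, the barrier in electronic energy above the separated molecules in the gas phase, always with the saddle point and the minima on both sides as optimised at B3LYP-D3(BJ)/def2-SVP, comes to 7.4 kcal/mol at B3LYP-D3(BJ)/def2-SVP, 10.4 kcal/mol at B3LYP-D3(BJ)/def2-TZVP, 7.6 kcal/mol at PBE0-D3(BJ)/def2-SVP, 12.7 kcal/mol at ωB97X-D/6-311+G(d,p) and 11.1 kcal/mol at ωB97M-V/def2-TZVP. Against the geometry's own level, in electronic energy in the gas phase, the change from B3LYP-D3(BJ)/def2-SVP to B3LYP-D3(BJ)/def2-TZVP//B3LYP-D3(BJ)/def2-SVP raises the barrier, counted from the separated molecules, by 3.0 kcal/mol. With the other functional in the same basis, in electronic energy in the gas phase, the change from B3LYP-D3(BJ)/def2-SVP to PBE0-D3(BJ)/def2-SVP//B3LYP-D3(BJ)/def2-SVP moves the barrier, counted from the separated molecules, by 0.2 kcal/mol, which counts as about the same. For the remaining one, in electronic energy in the gas phase, the change from B3LYP-D3(BJ)/def2-SVP to ωB97X-D/6-311+G(d,p)//B3LYP-D3(BJ)/def2-SVP raises the barrier, counted from the separated molecules, by 5.3 kcal/mol.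

One choice is still open, the standard state. Which number do you quote there? With it changed, this saddle point has a barrier in free energy (low modes after Grimme, 1 M) above the separated molecules at ωB97M-V/def2-TZVP//B3LYP-D3(BJ)/def2-SVP in the gas phase that comes to 22.2 kcal/mol.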